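Exam question: for the step `COC(OC)[C:6](C(OC)OC)=[O+:9][O-:4].[OH2:5]>>COC(OC)[C:6](C(OC)OC)([O:9][OH:4])[OH:5]`, which bonds change, what does the transition state look like, and how high is the barrier?

C6-O5 and O4-H5 have to form, and O5-H5 has to break, while C6-O9 drops to a single bond. As drawn, from left to right, this step is an addition of the O-H bond of a single water or alcohol molecule across a carbonyl oxide, computed in the gas phase. Partner A is `COC(OC)[C:6](=[O+:9][O-:4])C(OC)OC`, which bears O4, C6 and O9, and partner B is `[OH2:5]`, which bears H5 and O5. In partner A, C6 is double-bonded to O9, which bears a formal positive charge, and O9 is bonded to O4, which bears a formal negative charge. C6 also carries two identical substituents, each a carbon with one hydrogen and two methoxy groups. In partner B, O5 carries H5 and a second hydrogen, and that second hydrogen stays on O5 in the drawn product. The product `COC(OC)[C:6]([OH:5])([O:9][OH:4])C(OC)OC` has on C6 a hydroxyl group built around O5 and a hydroperoxy group built from O9, O4 and H5, and both substituents remain in place.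

Several questions are open. How long are the three bonds at the saddle point, and how far has each one come? Do the two changes at H5 run as one event? Which partner gives electrons, and what does the distortion of each partner cost?

By bond order is meant the Wiberg bond order in the IAO basis, by charge the IAO charge, at B3LYP-D3(BJ)/def2-SVP. The optimised structure has C6-O5 at 2.02 Å and O4-H5 at 1.56 Å and O5-H5 at 1.05 Å at the transition state. For comparison, the path has O5-H5 measuring 0.98 Å at the reactant end of the path, and then C6-O5 measuring 1.40 Å at the product end of the path and O4-H5 measuring 0.98 Å. Bond orders give a second measure: the saddle point has a C6-O5 bond order of 0.33 at the transition state, an O4-H5 bond order of 0.23 and an O5-H5 bond order of 0.66. Expressed as progress, C6-O5 has made 32% of its change in bond order, O4-H5 has made 21% of its change in bond order and O5-H5 has made 20% of its change in bond order. The three forming and breaking bonds have made 25% of their change in bond order on average, and this is an early transition state.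

What of the two changes at H5? Along the path O4-H5 and O5-H5 change together, and O4-H5 and O5-H5 are about equally far along at the transition state. Along the path the bonds change in one stage. What moves in the reaction mode? The saddle point has a single imaginary frequency of 313i cm-1, and of the stretching of the three forming and breaking bonds in the imaginary mode, O4-H5 makes up 59%.

Which partner gives electrons? In the calculation, partner B has given up 0.08 e of charge at the transition state, and partner A has taken up 0.08 e of charge at the transition state.

The energies come next. Unless something else is named, barriers are counted from the complex of the two partners and given in free energy (low modes after Grimme, 1 M), in the gas phase, at ωB97M-V/def2-TZVP//B3LYP-D3(BJ)/def2-SVP. What does it cost, in electronic energy, to bend each partner into shape? Here the electronic distortion energy of partner B at B3LYP-D3(BJ)/def2-SVP in the gas phase, 3.5 kcal/mol, is smaller than that of partner A, 15.8 kcal/mol. The two distorted partners meet with an electronic interaction energy of -29.3 kcal/mol between the two distorted partners at the transition state at B3LYP-D3(BJ)/def2-SVP in the gas phase.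

How high is the barrier? The calculation gives a 6.5 kcal/mol barrier above the complex of the two partners, in free energy (low modes after Grimme, 1 M) at ωB97M-V/def2-TZVP//B3LYP-D3(BJ)/def2-SVP in the gas phase. Where does the step end? The two ends of the path are joined by a reaction energy that comes to -36.4 kcal/mol between the minima at the two ends of the path, in free energy (low modes after Grimme, 1 M) at ωB97M-V/def2-TZVP//B3LYP-D3(BJ)/def2-SVP in the gas phase.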